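What happens to the bonds in the step `C=[C:2](/[N:9]=[C:6](\C)O)[C:1](C)=O>>C=[C:2]=[N:9][C:6](C)(O)[C:1](C)=O`, and what barrier belongs to it?

C6-C1 has to be made and C1-C2 has to be broken. Steps of two public data sets, computed anew, with the same pattern of forming, breaking and order-changing bonds between the same elements make up its class.

The reactant is an open-chain imidic acid. Its nitrogen, N9, has a double bond to C6 and a single bond to C2. C6 bears a methyl group and a hydroxyl group beside N9. C2 has a double bond to a terminal methylene group, a single bond to N9 and a single bond to C1. C1 is the carbonyl carbon of an acetyl group, and it bears a methyl group and a doubly bonded oxygen. The chain runs from the methylene end over C2 and N9 to C6, with the acetyl group as a branch on C2. Along that chain, C1 stands three bonds from C6, and C2 and C6 lie on either side of N9.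

The acetyl group is the unit that changes place: C1 leaves C2 and binds C6, taking its methyl group and its oxygen with it. C1-C2 breaks and C6-C1 forms. In the same step, C2-N9 rises to a double bond and C6-N9 drops to a single bond. The methylene group, the methyl group on C6 and the hydroxyl group stay on their atoms, and no bond to hydrogen changes. At the saddle point, C1, C2, N9 and C6 form a ring of four atoms. The product is a ketenimine: C2 now has double bonds to the methylene carbon and to N9, and C6 is a saturated carbon bearing the acetyl group as its new substituent.

Geometries from B3LYP-D3(BJ)/def2-SVP; on them electronic energies in the gas phase, barriers from the minimum at the reactant end of the path. This step's barrier is 91.2 kcal/mol at B3LYP/def2-SVP and 90.4 kcal/mol at B3LYP-D3(BJ)/def2-SVP: it moves by -0.8 kcal/mol. For that change the class's median is -0.6 kcal/mol over 135 steps computed alike; eight of ten lie between -1.4 kcal/mol and +0.3 kcal/mol; this step lies inside that span. What to allow for on a next step of this class computed alike: 0.9 kcal/mol around the barrier at B3LYP/def2-SVP with the class's median added, as in eight of ten or more of these steps. For this step too the sum came within the allowance: 90.6 kcal/mol, 0.2 kcal/mol from its barrier at B3LYP-D3(BJ)/def2-SVP; taken as it is, the barrier at B3LYP/def2-SVP misses that at B3LYP-D3(BJ)/def2-SVP by 0.8 kcal/mol; this step is itself among the 135 steps counted.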